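Bonds to make and break in `C[C:9]#[N+:3][CH2-:2].CO/[CH:5]=[CH:8]/C=O>>CO[C@@H:5]1[C:9](C)=[N:3][CH2:2][C@H:8]1C=O`: C9-C5 and C2-C8 are the two that form, and as drawn no bond breaks. As drawn, from left to right, this step is a 1,3-dipolar cycloaddition of a nitrile ylide to an alkene.

Notes to self on the ylide, `C[C:9]#[N+:3][CH2-:2]`. It is an open chain of four heavy atoms: a methyl group, then C9, N3 and C2. C9 carries that methyl group and is triply bonded to N3. N3 has the formal plus charge and no other substituent. C2 is a methylene end with the formal minus charge, singly bonded to N3 as drawn. The two outer atoms of the unit C9, N3, C2 are the ones that take new bonds, and N3 in the middle takes none.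

Now the alkene, `CO/[CH:5]=[CH:8]/C=O`. C5 and C8 are the two doubly bonded carbons, and each has one hydrogen. C5 carries a methoxy group through its oxygen. C8 carries a formyl group, which makes the molecule an aldehyde as well. Neither group takes a new bond in this step.

The pairing: C9, the carbon with the methyl group, bonds to C5, the carbon with the methoxy group. C2, the methylene end, bonds to C8, the carbon with the formyl group. C5-C8 drops to a single bond.

What is new in the product, `CO[C@@H:5]1[C:9](C)=[N:3][CH2:2][C@H:8]1C=O`, is a five-membered ring of C5, C9, N3, C2 and C8. It holds one double bond, between C9 and N3, and the formal charges are gone. C5 and C8 are now stereocentres, each with one hydrogen and its original group.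

Electronic energies in the gas phase, barriers from the complex of the two partners; both levels on geometries from B3LYP-D3(BJ)/def2-SVP. The two molecules first bind to a complex that lies 7.0 kcal/mol below them at B3LYP-D3(BJ)/def2-SVP; the saddle point lies above that complex and 0.8 kcal/mol below the separated molecules: hence the barriers here count from the complex. One caution: in a basis of this size each partner borrows the other's basis functions once the two are close, which lowers the complex and the transition state by a few kcal/mol against the separated molecules (basis-set superposition). -0.5 kcal/mol: by so much this step's barrier moves from B3LYP-D3(BJ)/def2-SVP, 6.2 kcal/mol, to B3LYP-D3(BJ)/def2-TZVP, 5.7 kcal/mol. Of its class 193 steps are computed alike: for them that move has a median of +0.3 kcal/mol, and eight of ten lie between -0.3 kcal/mol and +0.7 kcal/mol: this step lies under the lower end of that span. Between B3LYP-D3(BJ)/def2-SVP and B3LYP-D3(BJ)/def2-TZVP the class's median move is small, +0.3 kcal/mol: on a next step of this class computed alike it is the allowance that counts: 0.6 kcal/mol around the barrier at B3LYP-D3(BJ)/def2-SVP with the median added, as in eight of ten or more of these steps. This step's own sum, 6.5 kcal/mol, misses its barrier at B3LYP-D3(BJ)/def2-TZVP by 0.8 kcal/mol: more than the allowance; with nothing added the two barriers lie 0.5 kcal/mol apart; this step is one of the 193 steps counted.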